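In the reaction `[H]/N=[CH:4]/[NH:5]C(N)(N)OC>>COC(N)(N)[N:5]=[C:4]=N.[H][H]`, C4 carries one hydrogen, H4, a double bond to an imino nitrogen and a single bond to N5, while N5 carries one hydrogen, H5, and a single bond to a saturated carbon. That saturated carbon holds two amino groups and a methoxy group besides N5, so all four of its single bonds run to heteroatoms. A class means here the same pattern of bonds that form, break or change their order, between the same elements; its members are steps of two public data sets, computed anew. The reactant is a single neutral molecule, a formamidine whose nitrogen N5 bears that substituted carbon, and no second reactant takes part. The two hydrogens that leave stand on bonded atoms, H4 on C4 and H5 on N5, so the step is a loss of molecular hydrogen across the link between C4 and N5. C4-H4 breaks and N5-H5 breaks. H5-H4 forms, and N5-C4 rises to a double bond. Two bonds are thus lost and one new bond forms, while one existing bond changes its order. As drawn, the imino nitrogen keeps its own hydrogen, and the amino groups and the methoxy group take no part in these changes. At the saddle point the reacting atoms H5, H4, C4 and N5 form a ring of four atoms. The larger product is a carbodiimide: C4 now bears no hydrogen and holds two double bonds, one to N5 and one to the imino nitrogen, and N5 now links C4 to the saturated carbon with no hydrogen of its own. The second product is molecular hydrogen, made up of H5 and H4. Gas phase, electronic energies, barriers from the minimum at the reactant end of the path; the geometries come from B3LYP-D3(BJ)/def2-SVP. 96.5 kcal/mol at M06-2X/def2-TZVP, 95.7 kcal/mol at ωB97M-V/def2-TZVP: this step's barrier moves by -0.8 kcal/mol between the two. That move has a median of -1.1 kcal/mol in its class (52 steps computed alike) and runs from -1.6 kcal/mol to -0.6 kcal/mol in eight of ten: this step lies inside that span. The barrier at M06-2X/def2-TZVP with the class's median added came within 0.5 kcal/mol of the barrier at ωB97M-V/def2-TZVP in eight of ten or more of these steps: allow for as much on a next step of the class. For this step too the sum came within the allowance: 95.4 kcal/mol, 0.3 kcal/mol from its barrier at ωB97M-V/def2-TZVP; with nothing added the two barriers lie 0.8 kcal/mol apart; this step is itself among the 52 steps counted.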